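Student: Which bonds change when this tetrazine ring meets propyne, and how high is the barrier?

Tutor: Start with the groups on the reacting atoms. In `C1COC([c:3]2[n:11][n:10][cH:9][n:1][n:7]2)O1`, the six-membered ring runs C3, N11, N10, C9, N1, N7. C3 bears a five-membered dioxolane ring, joined through the carbon between its two oxygens, and C9, opposite C3 in the ring, bears a hydrogen. In `C[C:2]#[CH:5]`, C2 bears the methyl group and C5 bears a hydrogen. The whole step as drawn is `C1COC([c:3]2[n:11][n:10][cH:9][n:1][n:7]2)O1.C[C:2]#[CH:5]>>C[C:2]1=[CH:5][C@@H:9]2[N:10]=[N:11][C@@:3]1(C1OCCO1)[N:7]=[N:1]2`. The step drawn here, read from left to right, is a Diels-Alder reaction of an azine with an alkyne. Two new bonds form: C9-C5 and C3-C2. C5-C2 drops to a double bond. In the old ring, C9-N1, C9-N10, N7-C3 and N11-C3 drop to single bonds, while N1-N7 and N10-N11 rise to double bonds. New in `C[C:2]1=[CH:5][C@H:9]2[N:1]=[N:7][C@:3]1(C1OCCO1)[N:11]=[N:10]2` is a bicyclic skeleton: C9 and C3 are bridgeheads joined by three two-atom bridges, C5-C2, N10-N11 and N1-N7. C9 bears a hydrogen, C3 the dioxolane ring, C5 a hydrogen and C2 the methyl group.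

Both barriers start from the separated molecules; B3LYP-D3(BJ)/def2-SVP, gas phase, is the level of geometries, harmonic frequencies and energies alike; in this class two molecules meet at the saddle point. The energy that vibrations keep at absolute zero, the zero-point energy, differs between starting point and saddle point: that difference is added to the electronic barrier. In electronic energy the barrier is 12.4 kcal/mol, with zero-point energy 13.8 kcal/mol: this step's correction comes to +1.4 kcal/mol. Over 182 counted steps of the class: a median correction of +1.1 kcal/mol, +0.8 kcal/mol to +1.5 kcal/mol for four in five; this step's correction lies inside that range. Once 1.1 kcal/mol was added, the electronic barrier came within the margin, 0.4 kcal/mol, of the barrier with zero-point energy in at least four of five counted steps; estimate a further step likewise. Here: 12.4 kcal/mol plus 1.1 kcal/mol makes 13.5 kcal/mol, against 13.8 kcal/mol computed: 0.3 kcal/mol apart, inside the margin.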